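`C/[N:4]=[N+:3](\C)[N-:7]C(=O)C(F)(F)F.Cl[C:6]#[CH:2]>>C[N:4]1[N:3](C)[N:7](C(=O)C(F)(F)F)[CH:2]=[C:6]1Cl`

`CC(C)[N-:7]/[N+:3](C)=[N:4]/C.Cl[C:6]#[CH:2]>>CC(C)[N:7]1[N:3](C)[N:4](C)[C:6](Cl)=[CH:2]1`

Taken from left to right as drawn, the one reaction is a 1,3-dipolar cycloaddition of an azimine to an alkyne and so is the other.

The single change between the two structures is the group on N7: a trifluoroacetyl group in the trifluoroacetyl member, an isopropyl group in the isopropyl member. On the left-hand side of each reaction stand two molecules. One is the azimine, an open chain of three nitrogens, N4, N3 and N7, with a double bond N4-N3, a formal positive charge on N3 and a formal negative charge on N7; N4 and N3 each carry a methyl group. The other is the alkyne chloroethyne, with chlorine on C6 and hydrogen on C2. On the right-hand side stands one molecule, a five-membered ring of N4, N3, N7, C2 and C6, free of formal charges. Two bonds are new there: N4-C6 and N7-C2. N4-N3 drops to a single bond, and C6-C2, a triple bond on the left, is a double bond on the right. No bond is gone in either reaction. N7 is an atom whose bonds change, and the varied group stands directly on it on both sides: at the negative end of the open chain on the left, and on the ring atom bonded to N3 and C2 on the right. In the trifluoroacetyl member the atom bonded to N7 is a carbonyl carbon that carries the trifluoromethyl group; in the isopropyl member it is a carbon that carries two methyl groups.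

Structures are not part of the comparison: reactants and products are those of B3LYP-D3(BJ)/def2-SVP, and so are the harmonic frequencies; both reaction energies are defined alike: the difference between the separate, relaxed molecules of the two sides, with the left-hand side subtracted; lower means more negative or less positive, and a lower member is named only where the two differ by more than 1.0 kcal/mol; the level B3LYP-D3(BJ)/def2-SVP and the gas phase are common to the four reaction energies; each free energy is that of ideal gases at 1 atm and 298.15 K; both reactions join two molecules into one; the entropy lost with the free motion of two molecules enters only the free energy, with a plus sign.

In electronic energy, -69.6 kcal/mol is computed as the reaction energy of the trifluoroacetyl member, -61.6 kcal/mol as that of the isopropyl member; the trifluoroacetyl member's reaction energy is the lower of the two, by 8.0 kcal/mol.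

In free energy the reaction energy of the trifluoroacetyl member is -52.6 kcal/mol and that of the isopropyl member -45.7 kcal/mol: the trifluoroacetyl member is lower in reaction energy by 6.9 kcal/mol.

The difference, the isopropyl member's reaction energy less the trifluoroacetyl member's, is what a formal exchange would cost or give: the isopropyl member's reaction forwards together with the trifluoroacetyl member's backwards.

The trifluoroacetyl member's reaction energy shifts by +17.0 kcal/mol between electronic energy and free energy; the isopropyl member's shifts by +15.9 kcal/mol: the difference goes from +8.0 kcal/mol to +6.9 kcal/mol, a change of 1.1 kcal/mol.

For 570 pairs from 377 reactions of the class, one reaction energy shifts by 17.1 kcal/mol and a pair's difference by 0.7 kcal/mol (median sizes); in eight pairs out of ten the difference changes by 1.3 kcal/mol at most; 447 pairs can be ranked in electronic energy, and in free energy the ranking is unchanged in 418, reversed in 1 and lost, as too close, in 28; that count includes this pair.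

On a further pair from this class, the difference in electronic energy serves as the estimate in free energy, to within 1.3 kcal/mol eight times out of ten; the ranking is kept in 418 of 447 ranked pairs; for a single reaction energy the median shift is 17.1 kcal/mol, two times the difference's 0.7 kcal/mol or more; the 1.3 kcal/mol reflects how the differences scatter, not how accurate the harmonic treatment is.

Carried over unchanged, this pair's difference would be off by 1.1 kcal/mol, within the 1.3 kcal/mol allowed; and the trifluoroacetyl member keeps the lower reaction energy from electronic energy to free energy.

How often such an estimate holds was counted on some computed cases of the class; for further cases it may hold less often.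

On the same geometries the more reliable ωB97M-V/def2-TZVP gives electronic reaction energies of -66.9 kcal/mol for the trifluoroacetyl member and -61.1 kcal/mol for the isopropyl member.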